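A: Take the ring as drawn, `[H]/N=[C:1]1/[NH:3][C:9](=O)[N:2]1N`. It has four members: C1, N3, C9 and N2. C1 bears an exocyclic imine nitrogen, C9 bears the carbonyl oxygen, N2 bears an amino group, and N3 bears a hydrogen.

B: And the products?

A: `N[N:2]=[C:9]=O` and `N=[C:1]=[NH:3]`. N2-C1 breaks and N3-C9 breaks. No new bond is drawn between the fragments. The four ring atoms are also the four reacting atoms at the transition state.

B: What would one say from the structures alone, ahead of any number?

A: The forecaster reasoned that N3 feeds its lone pair into the carbonyl group and that this should reinforce N3-C9. It thought that N2 spends its lone pair on the same carbonyl group, so that N2-C1 should be the weakest ring bond. It expected N2-C1 to give way ahead of N3-C9. The forecaster held that opening only one bond would leave a charge-separated species too unstable to be a minimum without a medium, so it expected a single pass over one transition state. It guessed a central transition state. On the height, the forecaster argued that two sigma bonds would have to be paid for while the new pi bonds would not yet repay the cost.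

B: Then walk the path. What do I need to know to read the figures?

A: Two conventions. On energies, unless something else is named, an energy here is an electronic energy at B3LYP-D3(BJ)/def2-SVP in the gas phase, and a barrier is counted from the minimum at the reactant end of the path. On bonding, bond orders are Wiberg bond orders in the IAO basis.

B: Begin on the reactant side. How do the two ring bonds stand there?

A: Look at both lengths side by side: at 25% of the stretch of the path in which the bonds change the electronic energy at B3LYP-D3(BJ)/def2-SVP in the gas phase is 27.6 kcal/mol above the minimum at the reactant end of the path, with N2-C1 at 1.87 Å (bond order 0.61), N3-C9 at 1.43 Å (0.95).

B: Where does the top of the profile come, and how high is it?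

A: The calculation gives a 44.2 kcal/mol barrier in electronic energy above the minimum at the reactant end of the path at B3LYP-D3(BJ)/def2-SVP in the gas phase. A single-point refinement on the same geometry gives a 45.6 kcal/mol barrier in electronic energy above the minimum at the reactant end of the path at ωB97M-V/def2-TZVP//B3LYP-D3(BJ)/def2-SVP in the gas phase.

B: Against the guessed height?

A: On that count, the blind forecast of 37.0 kcal/mol for the barrier in electronic energy above the minimum at the reactant end of the path at B3LYP-D3(BJ)/def2-SVP in the gas phase came out 7.2 kcal/mol too low.

B: And the place of the saddle point along the bond changes?

A: Here the blind forecast that the transition state would be central does not hold: judged by how far the bond changes have come, the transition state is late.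

B: Now the sequence of the two cleavages.

A: On the sequence, the forecast that N2-C1 would change before N3-C9 along the path holds: along the path N2-C1 changes before N3-C9.

B: Is there any resting place between the two cleavages?

A: On the form of the profile, the forecast that the path would run in one stage holds: the path runs in one stage.

B: Finish at the product end. What remains of the ring there?

A: Check the two former ring bonds once again: at 99% of the stretch of the path in which the bonds change the electronic energy at B3LYP-D3(BJ)/def2-SVP in the gas phase is 33.4 kcal/mol above the minimum at the reactant end of the path, with N2-C1 at 2.83 Å (bond order 0.00), N3-C9 at 2.27 Å (0.11).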